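Bonds to make and break, named by the atom labels of the drawn step: `C[c:2]1oc(=O)[cH:8][cH:3][cH:4]1.CS[C:7]#[CH:9]>>CS[C:7]1=[CH:9][C@H:8]2C(=O)O[C@:2]1(C)[CH:4]=[CH:3]2`.

The step drawn here, read from left to right, is a Diels-Alder reaction of a 2-pyrone with an alkyne.

Two bonds have to be made, C8-C9 and C2-C7, and each joins a pyrone carbon to an alkyne carbon. No bond is lost outright; the other changes are changes of bond order. The pyrone is a six-membered ring containing a lactone, drawn here with double bonds at C4-C2 and C8-C3. Its partner is a terminal alkyne, with C9-C7 as the triple bond. C2 carries the methyl group and C7 carries the methylthio group, while C8 and C9 each carry one hydrogen. The pairing as drawn puts the sulfur-bearing C7 on the methyl-bearing C2, and the hydrogen-bearing C9 on the hydrogen-bearing C8. On the product side, C4-C2 drops to a single bond, C8-C3 drops to a single bond, and C3-C4 rises to a double bond. C9-C7 is a double bond in the product. That product is one bicyclic lactone with C2 and C8 as its bridgeheads, and three two-atom bridges link them: C7 and C9, C4 and C3, and the ester unit. C2 and C8 are also the two stereocentres of the product as drawn.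

A reaction energy here is the product side's energy less the reactant side's, taken between the separate, relaxed molecules of the two sides; in this class two molecules become one; the level is B3LYP-D3(BJ)/def2-SVP in the gas phase, for geometries and harmonic frequencies too. This step's reaction energy: -37.4 kcal/mol in electronic energy, -33.2 kcal/mol with zero-point energy; the correction is +4.2 kcal/mol. Zero-point energy is what vibrations hold even at absolute zero; where two molecules join, part of their translation and rotation turns into new vibrations, which add to the product side's zero-point energy. For the 22,029 computed steps of whatever class in which two molecules become one, the largest with 28 non-hydrogen atoms, the correction has a median of +4.5 kcal/mol, and four in five lie between +3.4 kcal/mol and +5.6 kcal/mol; for a step whose class is not counted, that gives: electronic reaction energy plus 4.5 kcal/mol, margin 1.1 kcal/mol. That count is mostly of cycloadditions, though, and a whole class of any kind can lie outside its margin. Among 389 counted steps of this class the median correction is +4.1 kcal/mol; +3.7 kcal/mol to +4.6 kcal/mol holds four in five; this step lies inside that range. The reaction energy with zero-point energy of a further step of this class is estimated by its electronic reaction energy plus 4.1 kcal/mol, the margin being 0.5 kcal/mol, as far as that range reaches from the median; both margins are on the correction between the two kinds of energy, neither on the level's own error. Here the rule by the count of molecules yields -32.9 kcal/mol and the calculation -33.2 kcal/mol: a gap of 0.3 kcal/mol, inside that rule's margin of 1.1 kcal/mol. The class's rule, worked likewise: -37.4 kcal/mol plus 4.1 kcal/mol gives -33.3 kcal/mol, 0.1 kcal/mol from the computed -33.2 kcal/mol, inside the class's margin of 0.5 kcal/mol; of the two the class's rule lands nearer.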